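Which bonds have to be made and broken in `c1cc(C[CH:1]=[O+:7][BH3-:4])co1>>c1cc(C[CH2:1][O:7][BH2:4])co1`? You make H4-C1 and you break B4-H4. The step drawn here, read from left to right, is a hydride shift from boron to carbon in the Lewis adduct of a borane and a carbonyl compound. What is the reactant? It is an aldehyde with a borane on its oxygen: B4 holds three hydrogens, H4 among them, and stands on O7. O7 bears the formal positive charge, B4 the formal negative one, and C1 is double-bonded to O7. What else sits at C1? You find one further hydrogen and a methylene group, and that methylene group leads to a furan ring at the carbon one removed from the ring oxygen. And the product? C1-O7 drops to a single bond, C1 holds two hydrogens, the former H4 among them, and B4 keeps two hydrogens. You draw this molecule with no formal charges. A barrier is counted from the reactant at its lowest located minimum; one level serves throughout, B3LYP-D3(BJ)/def2-SVP, and the energies are electronic; no structure was relaxed in a solvent model: each such model acts on the gas-phase geometries as they are. This step's barrier stands at 15.8 kcal/mol in the gas phase and at 17.3 kcal/mol in a conductor-like polarizable continuum model of toluene; that makes a shift of +1.5 kcal/mol. With 257 steps of this class counted, the median of the shifts is +1.5 kcal/mol, and +1.1 kcal/mol to +1.9 kcal/mol is the span of eight in ten; this step belongs to those counted and lies within that span. When a further step of the class is taken up, add 1.5 kcal/mol to its barrier in the gas phase to estimate the one in the conductor-like model of toluene, in most cases within 0.4 kcal/mol, the span's greatest distance from the median; no error of a continuum model is in that margin, only the spread of the shift. Put to this step, the rule gives 15.8 kcal/mol plus 1.5 kcal/mol, or 17.3 kcal/mol: to the tenth the barrier computed in the conductor-like model of toluene; the barrier in the gas phase, left as it is, lies 1.5 kcal/mol from the value computed in the conductor-like model of toluene.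

How often such an estimate holds was counted on some computed cases of the class; for further cases it may hold less often.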